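The groups at the reacting atoms can be read directly from the drawing: `COCC[CH2:6][C:7](=[O:4])[N-:8][N+:5](C)(C)C>>COCC[CH2:6][N:8]=[C:7]=[O:4].C[N:5](C)C`. The step drawn here, read from left to right, is a Curtius-type rearrangement of an N-acyl aminimide, the carbon group passing from the acyl carbon to nitrogen as the tertiary amine leaves. The left side is one molecule, `COCC[CH2:6][C:7](=[O:4])[N-:8][N+:5](C)(C)C`. Its carbonyl carbon C7 is double-bonded to O4 and single-bonded to the methylene carbon C6 and to N8. N8 carries a formal negative charge and is bonded to N5, which carries a formal positive charge and three methyl groups. C6 bears two hydrogens and is joined through two further methylene groups to a methoxy group. The right side is two neutral molecules. One is the isocyanate `COCC[CH2:6][N:8]=[C:7]=[O:4]`, in which N8 is bonded to C6 and C7, and C7 has two neighbours, N8 and O4. The other is trimethylamine, `C[N:5](C)C`, whose nitrogen is N5. The bond C6-N8 is new on the product side. The bonds C6-C7 and N8-N5 are gone. The C7-N8 bond, single in the reactant, rises to a double bond. The formal charges on N8 and N5 are absent from the product side. A reaction energy is the difference between the separate, relaxed molecules of the two sides; the comparison is of electronic energies in the gas phase; the two levels differ in how the energy is computed, not in the structures: the geometries are those of B3LYP-D3(BJ)/def2-SVP. From M06-2X/def2-TZVP to ωB97M-V/def2-TZVP this step's reaction energy goes from -18.6 kcal/mol to -17.5 kcal/mol; that is a shift of +1.1 kcal/mol. Among the 33 steps counted for this class, shifts run from +0.7 kcal/mol to +1.3 kcal/mol in eight cases of ten, with a median of +1.1 kcal/mol; this step is not among those counted; it lies inside that span. With a further step of this class in hand, the reaction energy at ωB97M-V/def2-TZVP is estimated as the one at M06-2X/def2-TZVP plus 1.1 kcal/mol, with a margin of 0.4 kcal/mol (how far that span reaches from its median); the margin is on the shift between the two levels alone, not on how accurate either level is. Worked on this step, -18.6 kcal/mol plus 1.1 kcal/mol makes -17.5 kcal/mol: the value at ωB97M-V/def2-TZVP, to the tenth; the rule aside, 1.1 kcal/mol separates the value at M06-2X/def2-TZVP from the value at ωB97M-V/def2-TZVP.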